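Which groups sit at the reacting atoms? As drawn, a carbonyl carbon stands between two carbons that each carry two nitrogen groups: `[H]/N=[C:2](\N)[C:5](=[O:9])/[C:1](N)=N\O>>[O+:9]#[C-:5].[H]/N=[C:2](N)/[C:1](N)=N\O`

Sorted by what happens to the bonds, this step stands with steps that start from one molecule, from two public data sets, recomputed at one level, in which likewise a carbon-carbon bond forms, two carbon-carbon bonds break and a carbon-oxygen double bond becomes a triple bond. For the class it counts which bonds change and which of them share an atom, nothing else in the molecule; no member has more than 10 non-hydrogen atoms.

What does each carbon carry? C5 is the carbonyl carbon, double-bonded to O9, and its only other neighbours are C1 and C2. C2 bears an amino group and an imine nitrogen with a hydrogen on it. C1 bears an amino group and a doubly bonded nitrogen that carries a hydroxyl group. The reactant is an open chain of three carbons and holds no ring.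

Which bonds change? C5-C1 breaks and C5-C2 breaks, so O9 becomes the only neighbour of C5. C1-C2 forms in the same step, and C5-O9 rises to a triple bond. At the saddle point C1, C2 and C5 form a three-membered ring, with O9 outside it.

What is new in the products? One is carbon monoxide, drawn with a positive charge on O9 and a negative charge on C5. In the other, C1 and C2 each bear the other in place of C5.

One level throughout, B3LYP-D3(BJ)/def2-SVP, gas phase, geometries and harmonic frequencies included; in this class one molecule passes through the saddle point; each barrier is taken from the minimum at the reactant end of the path. Vibrations keep half a quantum each even at absolute zero: the zero-point energy; its change on the way to the saddle point goes into the barrier. -3.6 kcal/mol: that is the correction of this step, whose barrier is 78.5 kcal/mol in electronic energy and 74.9 kcal/mol with zero-point energy. 36 of this class's steps give a median correction of -3.2 kcal/mol; their middle four fifths span -4.1 kcal/mol to -2.7 kcal/mol; the step told here lies inside that range. An estimate for a further step of the class: its electronic barrier with 3.2 kcal/mol taken off, give or take 0.9 kcal/mol; at least four counted steps in five bear that out. Here: 75.3 kcal/mol with the median correction, 74.9 kcal/mol by the calculation: 0.4 kcal/mol apart, inside the margin.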